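`CC(=O)OCC/[C:9]([CH2:2]COC(C)=O)=[O+:6]/[O-:8]>>CC(=O)OCC/[C:9](=[CH:2]/COC(C)=O)[O:6][OH:8]`

`N#CCC/[C:9]([CH2:2]CC#N)=[O+:6]/[O-:8]>>N#CCC/[C:9](=[CH:2]/CC#N)[O:6][OH:8]`

The two reactions drawn here belong to one class: read from left to right, each is a 1,4-shift of a hydrogen from the syn alkyl group of a carbonyl oxide to its end oxygen.

Both reactants share one reacting core, a carbonyl oxide: C9 is doubly bonded to O6, which bears the positive formal charge, and O6 is singly bonded to the end oxygen O8, which bears the negative formal charge. C9 also carries two carbon arms. One arm begins at C2, a methylene carbon that holds H2; the other begins at a methylene carbon that plays no drawn part in the transfer. In both reactions H2 is transferred from C2 to O8, in the same step: H2-O8 forms and H2-C2 breaks. C2-C9 rises to a double bond, and C9-O6 drops to a single bond.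

The two reactions differ in the group on C2. The acetoxymethyl member has an acetoxymethyl group there, and the cyanomethyl member has a cyanomethyl group. In each case the group stands directly on a reacting atom, attached through its own methylene carbon, and no bond within it changes as drawn. The same group also ends the other arm in each molecule, one atom removed from C9. Each product is a vinyl hydroperoxide, with O6, O8 and H2 making up the hydroperoxy group on C9, while C2 keeps its group and its one remaining hydrogen.

The barriers are told in electronic energy, in the gas phase; the two barriers have one kind of zero: the reactant at its lowest located minimum; which barrier is the lower is said only for gaps over 1.0 kcal/mol; the energies at both levels rest on the geometries optimised at B3LYP-D3(BJ)/def2-SVP.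

At B3LYP-D3(BJ)/def2-SVP the calculation gives 17.3 kcal/mol for the acetoxymethyl member and 18.8 kcal/mol for the cyanomethyl member, a gap of 1.5 kcal/mol with the acetoxymethyl member as the lower.

The barriers at B3LYP-D3(BJ)/def2-TZVP are 18.4 kcal/mol for the acetoxymethyl member and 20.2 kcal/mol for the cyanomethyl member: the acetoxymethyl member has the lower one, by 1.8 kcal/mol.

With the change of level the acetoxymethyl member's barrier moves by +1.1 kcal/mol and the cyanomethyl member's by +1.4 kcal/mol; the gap between the two, counted as the cyanomethyl member's barrier less the acetoxymethyl member's, changes from +1.5 kcal/mol to +1.8 kcal/mol, by 0.3 kcal/mol.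

For the 82 pairs counted in this class, which 38 reactions make up, a barrier's move has a median size of 1.4 kcal/mol, a gap's move one of 0.4 kcal/mol, and eight of ten gaps move by no more than 0.9 kcal/mol; among the 54 pairs with a called gap at B3LYP-D3(BJ)/def2-SVP the order is the same at B3LYP-D3(BJ)/def2-TZVP for 51, the other way round for none and too close to call for 3; the count holds this pair too.

If a further pair of this class is in question, the gap at B3LYP-D3(BJ)/def2-SVP stands for the gap at B3LYP-D3(BJ)/def2-TZVP, give or take 0.9 kcal/mol in eight cases of ten; the barriers themselves move at least twice as far: 1.4 kcal/mol in the median against 0.4 kcal/mol; the 0.9 kcal/mol comes from the spread of the gaps' moves and holds nothing of the error of either level.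

This pair's own move of the gap, 0.3 kcal/mol, lies within the 0.9 kcal/mol of eight in ten; the acetoxymethyl member has the lower barrier at B3LYP-D3(BJ)/def2-SVP and at B3LYP-D3(BJ)/def2-TZVP alike: the order holds.

How often such an estimate holds was counted on some computed cases of the class; for further cases it may hold less often.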